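How does this ring come apart, and what does the path look like on the way across?

Let us begin with the drawing itself, and read what sits on the reacting atoms: `O=C[C@@H:5]1[CH:4]=[CH:3][O:6]1>>O=C/[CH:5]=[CH:4]/[CH:3]=[O:6]`. On the left is a ring of four atoms, C5, C4, C3 and O6. C5 carries a hydrogen and an aldehyde group, and that aldehyde group stands outside the ring and carries no label on its atoms. Next to C5 sits C4, and C4 is joined to C3 by the ring's double bond. C3 and C4 each carry one hydrogen. O6 is the ring oxygen, bound to C3 on one side and to C5 on the other. On the right the ring has gone, and an open chain stands in its place, with an aldehyde group at each end: one is the old group on C5, the other is new and is made of C3 and O6.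

Now compare the two sides atom by atom. O6-C5 breaks. O6-C3 rises to a double bond. C4-C5 rises to a double bond. C3-C4 drops to a single bond. As drawn, from left to right, this step is a four-electron ring opening of a 2H-oxete.

The atoms to follow are O6, C3, C4 and C5, and the drawing leaves open where the transition state stands and how high it is. We need two conventions for the walk along the path. Unless something else is named, an energy here is an electronic energy at B3LYP-D3(BJ)/def2-SVP in the gas phase, and a barrier is counted from the minimum at the reactant end of the path. By bond order is meant the Wiberg bond order in the IAO basis, by charge the IAO charge.

Our walk starts with O6 and C5: 5% into the stretch of the path in which the bonds change, the electronic energy at B3LYP-D3(BJ)/def2-SVP in the gas phase stands at 15.3 kcal/mol above the minimum at the reactant end of the path; O6-C5 is 1.66 Å long (bond order 0.85).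

Where along the stretch does the transition state lie? The transition state comes at 49% of the stretch of the path in which the bonds change, and judged by how far the bond changes have come, the transition state is central.

And how high does it stand? The calculation puts the climb at a barrier of 27.0 kcal/mol in electronic energy above the minimum at the reactant end of the path at B3LYP-D3(BJ)/def2-SVP in the gas phase. Beside it stands a barrier of 31.1 kcal/mol in electronic energy above the minimum at the reactant end of the path at ωB97M-V/def2-TZVP//B3LYP-D3(BJ)/def2-SVP in the gas phase.

How many stages does the path have? Along the path the bonds change in one stage.

Where does O6-C5 pass the midpoint of its change? O6-C5 reaches half of its change at 54% of the stretch of the path in which the bonds change.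

Take O6 and C5 once more: 97% into the stretch of the path in which the bonds change, the electronic energy at B3LYP-D3(BJ)/def2-SVP in the gas phase stands at 10.1 kcal/mol above the minimum at the reactant end of the path; O6-C5 is 2.24 Å long (bond order 0.13).

At 97% of that stretch the path is not yet at its end: the energy there lies 39.5 kcal/mol above the minimum at the product end of the path. The calculation gives a reaction energy of -29.4 kcal/mol in electronic energy between the minima at the two ends of the path at B3LYP-D3(BJ)/def2-SVP in the gas phase.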